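`N#Cc1cccc([CH2:1][OH:5])c1.C1CC1[CH:8]=[O:9]`

Begin with what you can read off the structures as drawn. C1 carries the hydroxyl group with O5 and H5, it also carries the hydrogen H1, and it hangs on a benzene ring that bears a cyano group. C8 is the aldehyde carbon, double-bonded to O9, and a cyclopropyl group sits right next to it. Here is the step: `N#Cc1cccc([CH2:1][OH:5])c1.C1CC1[CH:8]=[O:9]>>N#Cc1cccc([CH:1]=[O:5])c1.C1CC1[CH2:8][OH:9]`. The step drawn here, read from left to right, is an uncatalysed transfer of two hydrogens from an alcohol to a carbonyl group.

What has to change? H1 leaves C1 for C8, and H5 leaves O5 for O9. So H1-C1 and O5-H5 break, while H1-C8 and H5-O9 form. C1-O5 rises to a double bond, and C8-O9 drops to a single bond.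

What might you predict from the drawing alone? The forecaster reasoned that the two hydrogens would migrate within one cyclic arrangement, with a single transition state and no intermediate. The forecaster expected the proton H5 to run ahead of the hydride H1. It reasoned that a proton would move cheaply between two oxygens, and that the loss of that proton would push H1 toward C8. The forecaster judged that trading one alcohol and aldehyde for the other would be close to thermoneutral, and that this would place the transition state roughly midway. For the barrier, the forecaster reasoned that no metal or acid would be there to polarize the carbonyl, and that the saddle point would need partial charge separation between neutral partners.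

Now walk the path from the reactant end, and keep two conventions in mind. Throughout, energies are given in electronic energy at B3LYP-D3(BJ)/def2-SVP in the gas phase and a barrier is counted from the complex of the two partners, unless something else is named. Also, by bond order is meant the Wiberg bond order in the IAO basis.

Keep your eye on H1-C8 and H5-O9, the two bonds that form. 4% into the stretch of the path in which the bonds change, the electronic energy at B3LYP-D3(BJ)/def2-SVP in the gas phase stands at 11.7 kcal/mol above the complex of the two partners; H1-C8 is 1.95 Å long (bond order 0.04), H5-O9 is 1.60 Å long (0.12), H1-C1 is 1.11 Å long (0.88), O5-H5 is 0.98 Å long (0.75).

Now move on to O5-H5 and H1-C1, the two bonds that break. 49% into that stretch the energy stands at 32.6 kcal/mol; H1-C8 is 1.38 Å long (bond order 0.41), H5-O9 is 1.21 Å long (0.42), H1-C1 is 1.32 Å long (0.51), O5-H5 is 1.18 Å long (0.46).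

The path goes on beyond the point at 49% of that stretch: the energy there is still 29.1 kcal/mol above the minimum at the product end of the path. The calculation gives a 3.5 kcal/mol reaction energy at B3LYP-D3(BJ)/def2-SVP in the gas phase, in electronic energy, between the minima at the two ends of the path.

Where does the transition state lie? The transition state lies at 51% of the stretch of the path in which the bonds change. The blind forecast that the transition state would be central holds: judged by how far the bond changes have come at the transition state, 51% on average (under 40% early, over 60% late), the transition state is central; the per cent of the stretch says where it lies on the way, which is another measure.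

As for the profile as a whole, the blind forecast that the path would run in one stage holds: the path has a single stage.

You can now turn to H5-O9 and H1-C8 once more. H5-O9 is half changed at 50% of the stretch of the path in which the bonds change, and H1-C8 is half changed at 52% of that stretch. The blind forecast that H5-O9 would change before H1-C8 along the path stays open: the calculation does not settle it.

How high is the climb? It comes out as a barrier of 38.9 kcal/mol at ωB97M-V/def2-TZVP//B3LYP-D3(BJ)/def2-SVP in the gas phase, in electronic energy, above the complex of the two partners. The profile you have just followed has its top at a barrier of 32.8 kcal/mol at B3LYP-D3(BJ)/def2-SVP in the gas phase, in electronic energy, above the complex of the two partners. The blind forecast of 36.0 kcal/mol for the barrier in electronic energy above the complex of the two partners at B3LYP-D3(BJ)/def2-SVP in the gas phase came out 3.2 kcal/mol too high.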